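How high is the barrier for swinging the aryl rings of this molecule past each other through the flat form? Start with the drawing, labels and all.

`CO[C@@](c1ccc(Cl)cc1)(c1ccc2n(C)c(=O)[cH:4][c:3](-[c:6]3[cH:2]ccc[c:5]3[CH3:9])[c:8]2[cH:7]1)c1cncn1C`

The bond to watch is C3-C6. C3 sits in the six-membered lactam ring, where the nitrogen carries a methyl group and the carbonyl carbon stands beside C4, and C6 belongs to a benzene ring. Further out on the bicycle, a quaternary carbon holds a methoxy group, a chlorophenyl ring and a methylimidazole ring. What happens here is the passage of two linked aromatic rings through one plane. Next to the axis, C8 belongs to a fused ring, C4 bears a hydrogen, C5 bears a methyl group and C2 bears a hydrogen. In the flat form C8 lines up with C2, and C4 with C5. The source of the energies and geometries is the neural network potential OrbMol v2.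

Working from the drawing alone, the forecaster read the arrangement as a naphthalene carrying an ortho-tolyl group beside the ring fusion, with the methyl on C5, the peri hydrogen H7 and the small H4 as the contacts that mattered. At the start, the forecaster reasoned, the methyl and the peri hydrogen pushed the benzene ring almost perpendicular to the bicycle, since weak conjugation across the bond could not compete, and the unequal contacts held it a little short of fully upright. The flat form in question looked like the gentler route to the forecaster, with the methyl sliding past H4 while H2 passed H7, which avoided the far worse meeting of methyl and peri hydrogen. Both contacts still seemed tight at once, the methyl against hydrogen severe and the hydrogen against the peri hydrogen significant. Relief was pictured through opening the exocyclic angles, stretching C3-C6 and bending the substituents out of plane in opposite directions, with the soft lactam ring letting C4 bend away easily. The remote quaternary centre with its chlorophenyl and imidazole groups was written off as a spectator, and the conjugation regained in the flat form was counted as a small help. On those reasons the forecaster settled on a moderate barrier.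

Time to hold that forecast up against the calculation, energies first. The measure is gas-phase electronic energy, from the starting form. The computation yields a 22.2 kcal/mol barrier. The path began from one initial conformer. The guess for the barrier, 14.5 kcal/mol, came out 7.7 kcal/mol too low. End minus start comes to 0.5 kcal/mol, and the two count as level. The potential approximates ωB97M-V in def2-TZVPD.

Geometry next, beginning with how the ring planes sit along the path. In the first minimum the angle between the two ring planes is about 75°, at the transition state 15°, in the second minimum about 80°. For the twist at the start the forecast came to 82°, about 7° too wide. The dihedral angle C8-C3-C6-C5 measures 161° at the saddle point. Then the hydrogen contacts, edge by edge. At the saddle point, where C8 meets C2, H7···H2 is down to 1.70 Å. On the edge where C4 faces C5, the closest contact at the saddle point is H4···H9 at 1.96 Å. Last, the axis itself and the angle at C3. C3-C6 moves from 1.49 Å in the first minimum to 1.50 Å at the transition state and to 1.49 Å in the second minimum. The angle C4-C3-C6 reads 121° at the saddle point, against 122° in the first minimum and 122° in the second minimum. Keep the boundary of this study in mind when revising these notes. Only this passage was computed, not the one that brings C8 past C5.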